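The forecaster pictured a bridge on seeing this reaction: `FC(F)(F)CO[C@@:3](C1[C@@H]2[C@@H]([C@@](C=1C)(C)CC[C@@H]2C(C)C)CO)([NH2+:1]CCC)[O-:7].c1ccc[nH:4][c:10]1=[O:6]>>CC([C@@H]1[C@@H]2C(=C(C)[C@](C)(CC1)[C@H]2CO)[C@:3](OCC(F)(F)F)([NH:1]CCC)[OH:7])C.[OH:6][c:10]1cccc[n:4]1`. It reasoned that the pyridone would span the two charged ends of the substrate. You can check the drawing for yourself. On the left, N1 carries a positive charge and holds H1, while O7 carries a negative charge, and both atoms are bonded to C3. In the pyridone, N4 holds H4 and C10 carries O6. On the right, O7 holds the former H4 and O6 holds the former H1. So two bonds form, O7-H4 and H1-O6, and two break, N1-H1 and N4-H4.

The change drawn is a proton relay by way of 2-pyridone that turns a zwitterionic tetrahedral adduct into the neutral form.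

What would you make of that from the structures alone? The forecaster reasoned that separated charges would be very poorly stabilised in the gas phase. It expected their neutralisation to carry the step strongly downhill. It judged the oxyanion to be a strong base. It assumed a tight weak contact between O7 and H4 in the reactants. It assumed a firm weak contact between H1 and O6 as well. The forecaster concluded that the barrier should be low.

And the two protons? The forecaster expected the transfer of H4 to be the more advanced at the saddle point, since the strongest base would meet the acidic pyridone hydrogen there. N4-H4 should be clearly stretched, with H4 lying between N4 and O7 and slightly nearer N4. H1 should remain mostly on N1, since O6 should become strongly basic only once the pyridone has lost H4. The forecaster pictured H1-O6 as a short weak contact and not a finished bond.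

Now let us see what the numbers say.

The origin of the energies and geometries is OrbMol v2, which is a neural network potential.

Barriers count from the starting minimum, in gas-phase electronic energy; at the start of the path the molecules form one complex.

What does the step yield overall? The calculation shows a -2.9 kcal/mol reaction energy, between the two end minima, where the products stay together as one complex. At this level, and between these minima, the step is less downhill than the forecaster expected. And how high is the climb? The answer is a 4.7 kcal/mol barrier. The blind guess of 3.0 kcal/mol for the barrier came out 1.7 kcal/mol too low. Just one starting arrangement and conformer of the partners was followed.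

Now look at the proton leaving the pyridone. The reactants have an N4-H4 separation of 1.05 Å at the path's reactant end, and the saddle point has N4-H4 at 1.34 Å at the saddle point. The guess of 1.25 Å for N4-H4 proved 0.09 Å too short.

Where does that proton go? It goes to the oxygen on C3: the saddle point has an O7-H4 distance of 1.16 Å at the transition state, and the product has O7-H4 at 0.99 Å at the end of the path. At the saddle point H4 lies nearer O7, so the guess that it would be slightly nearer N4 did not hold.

What about the ammonium nitrogen? The reactants have N1-H1 measuring 1.05 Å at the start of the path, and the saddle point has N1-H1 measuring 1.11 Å at the saddle point. N1-H1 in the transition structure, 1.11 Å, is shorter than N4-H4, 1.34 Å.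

You can read the same picture in another way. The bond orders are Wiberg values, from GFN2-xTB. For the pair around H4, the computed structure has a bond order of 0.49 for O7-H4 at the saddle and a bond order of 0.37 for N4-H4. For the pair around H1, it has a bond order of 0.68 for N1-H1 and a bond order of 0.21 for H1-O6. Two heavy-atom bonds belong here too, and the saddle point shows a bond order of 1.12 for C3-O7 and a bond order of 1.38 for O6-C10.

One length remains, the contact between H1 and the pyridone oxygen. The product has H1-O6 measuring 1.00 Å in the path's last minimum, and the saddle point has an H1-O6 separation of 1.46 Å in the transition structure. The forecast of 1.45 Å for H1-O6 proved 0.01 Å too short. The potential was fitted to ωB97M-V with def2-TZVPD. One shift fitted to DFT on like steps lowered the energy of the saddle point by three tenths of a kcal/mol. Zero-point energy is missing from the electronic energies, and a hydrogen moves in this step.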